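What actually happens to the atoms in this step, from one side of the arrow to the other?

Start with the groups in the drawing, `FC(F)[C:8](=[CH2:1])[N-:2][N+:3]#[C:5]c1ccccc1>>FC(F)[C:8]1=[N:2][N:3]=[C:5](c2ccccc2)[CH2:1]1`: a phenyl ring sits on C5, a difluoromethyl group sits on C8, and C1 is a methylene end with two hydrogens. The step drawn here, read from left to right, is a 1,5-electrocyclisation of an N-vinyl nitrile imine.

There is one molecule on each side of the arrow. The molecule on the left is an open chain: C1 is double-bonded to C8, C8 carries N2, N2 is joined to N3, and N3 is triple-bonded to C5. It bears two formal charges, minus on N2 and plus on N3. The molecule on the right carries no formal charge at any atom and holds a new five-membered ring, in which the two nitrogens stand next to each other. The two ends of the chain meet: C5-C1 is the new bond. C8-C1 drops to a single bond. N2-C8 rises to a double bond. C5-N3, triple on the left, is drawn double on the right. No bond breaks in the drawing.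

By reaction energy is meant the difference between the reactant and the product, each at its lowest located minimum; both levels are run on one set of geometries, from B3LYP-D3(BJ)/def2-SVP; the energies are electronic, in the gas phase. From B3LYP-D3(BJ)/def2-SVP to ωB97M-V/def2-TZVP this step's reaction energy goes from -38.7 kcal/mol to -50.5 kcal/mol; that is a shift of -11.8 kcal/mol. For this class (133 counted steps), the same change of level shifts the reaction energy by -11.2 kcal/mol in the median, by -12.4 kcal/mol to -10.3 kcal/mol in eight of ten; among those counted, this step lies inside that span. With a further step of this class in hand, the class's rule gives that step's reaction energy at ωB97M-V/def2-TZVP as the one at B3LYP-D3(BJ)/def2-SVP less 11.2 kcal/mol, give or take 1.2 kcal/mol, that span's farthest reach from its median; that margin is on the change of level alone. On this step: -38.7 kcal/mol less 11.2 kcal/mol gives -49.9 kcal/mol; the value computed at ωB97M-V/def2-TZVP is -50.5 kcal/mol; the difference, 0.6 kcal/mol, is inside the margin.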